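The bonds to be made and broken are read from the labels of `COC(OC)[C-:2]([CH:9]=[CH2:3])[N+:7]#[C:6]C>>COC(OC)[C:2]1=[CH:9][CH2:3][C:6](C)=[N:7]1`. The step drawn here, read from left to right, is a 1,5-electrocyclisation of a C-vinyl nitrile ylide.

The reactant `[CH2:3]=[CH:9][C-:2]([N+:7]#[C:6]C)C(OC)OC` is an open chain of five heavy atoms, running C3, C9, C2, N7, C6, with formal charges on two neighbouring atoms of that chain: C2 carries the negative charge and N7 the positive one. Three groups meet at C2: the dimethoxymethyl group, the vinyl group made up of C9 and C3, and N7. C9 bears one hydrogen, and C3, the methylene end of the vinyl group, bears two. N7 is joined to C6 by a triple bond, and the other substituent on C6 is a methyl group. The two ends of the chain are therefore C3 and C6.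

One bond has to be made: C6-C3 forms between those two ends. No bond is lost outright, and three of the existing bonds change their drawn order. C9-C3 drops to a single bond, C2-C9 rises to a double bond, and C6-N7 goes from a triple bond to a double bond. C2 and N7 are joined by a single line on both sides of the arrow. Every hydrogen stays on its atom, and the methyl and dimethoxymethyl groups are drawn unchanged.

What is new in the product `COC(OC)[C:2]1=[CH:9][CH2:3][C:6](C)=[N:7]1` is a five-membered ring of C2, C9, C3, C6 and N7, uncharged as drawn, with the dimethoxymethyl group on C2 and the methyl group on C6 as its two substituents.

The geometries come from B3LYP-D3(BJ)/def2-SVP; the barriers, electronic energies in the gas phase, count from the reactant at its lowest located minimum. At B3LYP-D3(BJ)/def2-SVP this step's barrier is 12.3 kcal/mol, at ωB97M-V/def2-TZVP 9.1 kcal/mol: a move by -3.2 kcal/mol. For that change the class's median is -2.7 kcal/mol over 66 steps computed alike; eight of ten lie between -3.4 kcal/mol and -2.2 kcal/mol; this step lies inside that span. What to allow for on a next step of this class computed alike: 0.7 kcal/mol around the barrier at B3LYP-D3(BJ)/def2-SVP with the class's median added, as in eight of ten or more of these steps. This step's own sum, 9.6 kcal/mol, misses its barrier at ωB97M-V/def2-TZVP by 0.5 kcal/mol: within the allowance; without the median added the miss is 3.2 kcal/mol; this step is one of the 66 steps counted.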